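Start at the reactant end of the path, before any bond has started to change. What sits there is one bicyclic molecule, `C[C@@:1]12C[C@@H]([N+](=O)[O-])[C@@H:5]([CH:8]=[N:6]1)[N:3]=[N:2]2`. The step as drawn runs `C[C@@:1]12C[C@@H]([N+](=O)[O-])[C@@H:5]([CH:8]=[N:6]1)[N:3]=[N:2]2>>C[C:1]1=[N:6][CH:8]=[CH:5][C@H]([N+](=O)[O-])C1.[N:3]#[N:2]`. The step drawn here, read from left to right, is a retro-Diels-Alder loss of dinitrogen from the bicyclic adduct of an azine and an alkene.

Take the reactant atom by atom. Two bridgehead carbons, C1 and C5, are linked by three bridges of two atoms each. One bridge is the azo unit: C1 is joined to N2, N2 is double-bonded to N3, and N3 is joined to C5. The second is the imine unit: C1 is joined to N6, N6 is double-bonded to C8, and C8 is joined to C5. The third is saturated: a methylene carbon on C1, and next to it a carbon that carries one hydrogen and the nitro group, this carbon being joined to C5. Each pair of bridges closes a six-membered ring.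

Now for what the reacting atoms carry. C1 bears a methyl group, and its other neighbours are N2, N6 and the methylene carbon. C5 bears a hydrogen, and its other neighbours are N3, C8 and the carbon with the nitro group, which places the nitro group one atom away from C5. C8 bears a hydrogen. N2, N3 and N6 carry no substituent.

Two bonds break: C1-N2 and N3-C5. Both ends of the azo bridge come free, and N2 and N3 leave as dinitrogen, `[N:3]#[N:2]`. N2-N3 rises to a triple bond. What stays behind is a ring of six atoms, `C[C:1]1=[N:6][CH:8]=[CH:5][C@H]([N+](=O)[O-])C1`. Inside it, C1-N6 rises to a double bond, C8-N6 drops to a single bond, and C5-C8 rises to a double bond. No pair of atoms that is unbonded in the reactant becomes bonded. Read around the new ring, C1 is double-bonded to N6, N6 is single-bonded to C8, C8 is double-bonded to C5, then come the carbon with the nitro group and the methylene carbon, and the ring closes at C1. The methyl group stays on C1, and the hydrogens stay on C5 and C8. The carbon with the nitro group keeps its hydrogen and is drawn as a stereocentre on both sides of the arrow, whereas C1 and C5 are stereocentres in the reactant alone.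

Energies are electronic, at B3LYP-D3(BJ)/def2-SVP in the gas phase, counted from the minimum at the reactant end of the path; how far a bond has come means the share made of its change in Wiberg bond order between the path's two ends. 5.9 kcal/mol up to the saddle point, -36.3 kcal/mol from end to end of the path. The saddle point in numbers: C1-N2 1.78 Å (bond order 0.59) and N3-C5 1.83 Å (bond order 0.58). The 376 steps of its class, computed alike, have a median of 39% for how far the two breaking bonds have come at the saddle point, and eight of ten lie between 36% and 42%; here it is 36% on the mean: this step lies at the lower edge of that span, within a point of its end. These steps split at their median reaction energy, -35.3 kcal/mol: the more downhill half has its saddle points at a median of 38%, the other half at 39%: within a point of each other: in this class the two halves do not part; this step is of the more downhill half. Beside two other classes computed alike, from the most downhill on, each with its median reaction energy and the median of how far the bonds have come at its saddle points: this step's class, 376 steps: -35.3 kcal/mol, 39%; a 1,3-dipolar cycloaddition of a diazo compound to a carbonyl group, 71 steps: -10.6 kcal/mol, 42%; a loss of dinitrogen from a 2,5-disubstituted tetrazole to a nitrile imine, 328 steps: +20.2 kcal/mol, 68%. In this step's class the bonds have come within 3 points of the class's median in eight of ten or more of the steps: so much to allow for on a next step of the class.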